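The reactant of `C[C@H]1[C@H](C(F)(F)F)[C@H:1]2[N:7]=[N:8][C@@H:6]1[CH:4]=[N:5]2>>C[C@H]1[C@H](C(F)(F)F)[CH:1]=[N:5][CH:4]=[CH:6]1.[N:8]#[N:7]` carries a trifluoromethyl group on the ring carbon next to C1 and a methyl group on the ring carbon next to C6, while each of the bridgeheads C1 and C6 bears one hydrogen. An azo bridge joins these two carbons, with N7 on C1 and N8 on C6, and the other bridge runs from C1 through N5 and C4 to C6. The C6-N8 and N7-C1 bonds break, and N7 and N8 leave as dinitrogen. C1-N5 rises to a double bond, C6-C4 rises to a double bond, and N5-C4 drops to a single bond. What remains is a six-membered ring holding one nitrogen.

The step drawn here, read from left to right, is a retro-Diels-Alder loss of dinitrogen from the bridged adduct of an azine and an alkene or allene.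

The forecaster reasoned that the step should be easy, because the triple bond of dinitrogen would form as the two sigma bonds would break and the remaining ring would gain conjugation. It thought the methyl and trifluoromethyl groups would act only mildly, since neither would be conjugated with anything that would change. The forecaster expected a strongly downhill reaction, since a weak azo bridge would be traded for the dinitrogen triple bond and a conjugated ring.

Unless the sentence names something else, read every energy as electronic energy at ωB97M-V/def2-TZVP on geometries from B3LYP-D3(BJ)/def2-SVP in the gas phase and every barrier as measured from the reactant at its lowest located minimum. The calculation places the step at an 11.0 kcal/mol barrier at ωB97M-V/def2-TZVP//B3LYP-D3(BJ)/def2-SVP in the gas phase, in electronic energy, above the reactant at its lowest located minimum. The blind forecast of 23.0 kcal/mol for the barrier in electronic energy above the reactant at its lowest located minimum at ωB97M-V/def2-TZVP//B3LYP-D3(BJ)/def2-SVP in the gas phase proved 12.0 kcal/mol too high.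

The same saddle point can also be described by other kinds of energy. The first correction is vibrational, and it brings a 9.0 kcal/mol barrier at ωB97M-V/def2-TZVP//B3LYP-D3(BJ)/def2-SVP in the gas phase, in electronic energy with zero-point energy, above the reactant at its lowest located minimum. Thermal terms come next, with a 9.2 kcal/mol barrier at ωB97M-V/def2-TZVP//B3LYP-D3(BJ)/def2-SVP in the gas phase, in enthalpy, above the reactant at its lowest located minimum. The entropy term then enters, and the saddle point stands at an 8.7 kcal/mol barrier at ωB97M-V/def2-TZVP//B3LYP-D3(BJ)/def2-SVP in the gas phase, in free energy (harmonic, 1 atm), above the reactant at its lowest located minimum. The treatment of low modes after Grimme places the entropy of each vibration between that of a harmonic oscillator and that of a free rotor, closer to the rotor the softer the vibration, while zero-point energy and enthalpy stay harmonic. That treatment yields an 8.8 kcal/mol barrier at ωB97M-V/def2-TZVP//B3LYP-D3(BJ)/def2-SVP in the gas phase, in free energy (low modes after Grimme, 1 atm), above the reactant at its lowest located minimum. The standard state comes last, with an 8.7 kcal/mol barrier at ωB97M-V/def2-TZVP//B3LYP-D3(BJ)/def2-SVP in the gas phase, in free energy (harmonic, 1 M), above the reactant at its lowest located minimum and an 8.8 kcal/mol barrier at ωB97M-V/def2-TZVP//B3LYP-D3(BJ)/def2-SVP in the gas phase, in free energy (low modes after Grimme, 1 M), above the reactant at its lowest located minimum.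

The geometries can stay fixed while the method changes. Level after level on the same structures (the saddle point and the minima on both sides, from B3LYP-D3(BJ)/def2-SVP), the barrier in electronic energy above the reactant at its lowest located minimum in the gas phase reads 7.6 kcal/mol at B3LYP-D3(BJ)/def2-SVP, 7.3 kcal/mol at B3LYP/6-31G(d), 10.5 kcal/mol at M06-2X/6-31G(d), 12.6 kcal/mol at ωB97X-D/def2-SVP and 11.0 kcal/mol at ωB97M-V/def2-TZVP. Taking the shifts one at a time, with B3LYP-D3(BJ)/def2-SVP as the reference, B3LYP/6-31G(d)//B3LYP-D3(BJ)/def2-SVP moves the barrier, counted from the reactant at its lowest located minimum, by no more than 0.3 kcal/mol, in electronic energy in the gas phase: the two values count as about the same. Next in line, with B3LYP-D3(BJ)/def2-SVP as the reference, M06-2X/6-31G(d)//B3LYP-D3(BJ)/def2-SVP gives a barrier, counted from the reactant at its lowest located minimum, that is 2.9 kcal/mol higher, in electronic energy in the gas phase. The third comparison runs in parallel: with B3LYP-D3(BJ)/def2-SVP as the reference, ωB97X-D/def2-SVP//B3LYP-D3(BJ)/def2-SVP gives a barrier, counted from the reactant at its lowest located minimum, that is 5.0 kcal/mol higher, in electronic energy in the gas phase.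

The continuum media come last. Going from the gas phase to a conductor-like polarizable continuum model of acetonitrile at B3LYP-D3(BJ)/def2-SVP, in electronic energy, raises the barrier, counted from the reactant at its lowest located minimum, by 1.9 kcal/mol. Going from the gas phase to the SMD (solvation model based on density) continuum model of acetonitrile at B3LYP-D3(BJ)/def2-SVP, in electronic energy, raises the barrier, counted from the reactant at its lowest located minimum, by 2.5 kcal/mol. Going from the gas phase to the SMD (solvation model based on density) continuum model of toluene at B3LYP-D3(BJ)/def2-SVP, in electronic energy, raises the barrier, counted from the reactant at its lowest located minimum, by 1.3 kcal/mol.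

There remains the place where the step leads. The path delivers a -34.6 kcal/mol reaction energy at ωB97M-V/def2-TZVP//B3LYP-D3(BJ)/def2-SVP in the gas phase, in electronic energy, between the minima at the two ends of the path. The reference level returns a -32.4 kcal/mol reaction energy at B3LYP-D3(BJ)/def2-SVP in the gas phase, in electronic energy, between the minima at the two ends of the path. The two sides show a -33.4 kcal/mol reaction energy at ωB97M-V/def2-TZVP//B3LYP-D3(BJ)/def2-SVP in the gas phase, in electronic energy, between the separate, relaxed molecules of the two sides. The blind forecast of -45.0 kcal/mol for the reaction energy in electronic energy between the separate, relaxed molecules of the two sides at ωB97M-V/def2-TZVP//B3LYP-D3(BJ)/def2-SVP in the gas phase proved 11.6 kcal/mol too low.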